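Start with the ring as drawn: `CC(C)O[C:2]1=[CH:9][C@H:7]([SiH3:3])[CH:4]=[CH:8]1>>CC(C)O[C:2]1=[CH:8][C@@H:4]([SiH3:3])[CH:7]=[CH:9]1`. You are looking at a five-membered carbon ring. The silyl group sits on C7, which also carries a hydrogen. Its ring neighbours are C4 and C9, and each of those bears a hydrogen of its own. The isopropoxy group stands on C2, the ring atom joined to C8 and C9. So where does the silicon go? The Si3-C7 bond breaks and the Si3-C4 bond forms, so silicon moves to the neighbouring ring carbon. C7-C9 and C8-C2 each rise to a double bond, while C4-C8 and C2-C9 each drop to a single bond.

The step drawn here, read from left to right, is a [1,5]-sigmatropic shift of a silyl group around a cyclopentadiene ring.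

What would you expect before any calculation? The forecaster reasoned that a large, polarisable silicon atom could bridge C7 and C4 in a three-centre saddle point. The forecaster thought the shift would be facile. The oxygen on C2 was thought to ease the migration slightly. And the end of the step? The forecaster argued that the product would be the mirror image of the reactant. The energies of the two minima should then coincide.

How high is the climb? Fix the convention here: barriers are counted from the reactant at its lowest located minimum; unless something else is named they are given in electronic energy, in the gas phase, at ωB97M-V/def2-TZVP//B3LYP-D3(BJ)/def2-SVP. The calculation arrives at a 15.4 kcal/mol barrier in electronic energy above the reactant at its lowest located minimum at ωB97M-V/def2-TZVP//B3LYP-D3(BJ)/def2-SVP in the gas phase. On the height of that climb, the blind forecast of 13.0 kcal/mol for the barrier in electronic energy above the reactant at its lowest located minimum at ωB97M-V/def2-TZVP//B3LYP-D3(BJ)/def2-SVP in the gas phase was 2.4 kcal/mol too low.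

Now change the kind of energy, one term at a time. Zero-point energy brings you to a 15.0 kcal/mol barrier in electronic energy with zero-point energy above the reactant at its lowest located minimum at ωB97M-V/def2-TZVP//B3LYP-D3(BJ)/def2-SVP in the gas phase. Enthalpy comes next, with a 14.6 kcal/mol barrier in enthalpy above the reactant at its lowest located minimum at ωB97M-V/def2-TZVP//B3LYP-D3(BJ)/def2-SVP in the gas phase. Harmonic modes then give a 15.6 kcal/mol barrier in free energy (harmonic, 1 atm) above the reactant at its lowest located minimum at ωB97M-V/def2-TZVP//B3LYP-D3(BJ)/def2-SVP in the gas phase. The Grimme treatment of the low modes gives a 15.5 kcal/mol barrier in free energy (low modes after Grimme, 1 atm) above the reactant at its lowest located minimum at ωB97M-V/def2-TZVP//B3LYP-D3(BJ)/def2-SVP in the gas phase.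

What does the standard state do? It names the reference of a free energy: a fixed pressure for a gas, a fixed molar concentration for a dissolved species. The harmonic route on the molar footing has a 15.6 kcal/mol barrier in free energy (harmonic, 1 M) above the reactant at its lowest located minimum at ωB97M-V/def2-TZVP//B3LYP-D3(BJ)/def2-SVP in the gas phase. The Grimme route on that footing has a 15.5 kcal/mol barrier in free energy (low modes after Grimme, 1 M) above the reactant at its lowest located minimum at ωB97M-V/def2-TZVP//B3LYP-D3(BJ)/def2-SVP in the gas phase.

Next, keep the geometries and swap the method. With the saddle point and the minima on both sides kept as optimised at B3LYP-D3(BJ)/def2-SVP, the barrier in electronic energy above the reactant at its lowest located minimum in the gas phase comes to 16.4 kcal/mol at B3LYP-D3(BJ)/def2-SVP, 16.4 kcal/mol at B3LYP-D3(BJ)/6-31G(d), 14.6 kcal/mol at M06-2X/6-31G(d), 14.2 kcal/mol at M06-2X/def2-TZVP and 15.4 kcal/mol at ωB97M-V/def2-TZVP. Swap the basis set alone and going from B3LYP-D3(BJ)/def2-SVP to B3LYP-D3(BJ)/6-31G(d)//B3LYP-D3(BJ)/def2-SVP, in electronic energy in the gas phase, moves the barrier, counted from the reactant at its lowest located minimum, by 0.0 kcal/mol, which counts as about the same. Swap the functional as well and going from B3LYP-D3(BJ)/def2-SVP to M06-2X/6-31G(d)//B3LYP-D3(BJ)/def2-SVP, in electronic energy in the gas phase, lowers the barrier, counted from the reactant at its lowest located minimum, by 1.8 kcal/mol. One more swap remains: going from B3LYP-D3(BJ)/def2-SVP to M06-2X/def2-TZVP//B3LYP-D3(BJ)/def2-SVP, in electronic energy in the gas phase, lowers the barrier, counted from the reactant at its lowest located minimum, by 2.2 kcal/mol.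

Where does the step lead? The two sides show a reaction energy of 0.0 kcal/mol in electronic energy between the separate, relaxed molecules of the two sides at ωB97M-V/def2-TZVP//B3LYP-D3(BJ)/def2-SVP in the gas phase. The blind forecast of 0.0 kcal/mol for the reaction energy in electronic energy between the separate, relaxed molecules of the two sides at ωB97M-V/def2-TZVP//B3LYP-D3(BJ)/def2-SVP in the gas phase was exactly right, which counts as a hit. The path has a reaction energy of -2.5 kcal/mol in electronic energy between the minima at the two ends of the path at ωB97M-V/def2-TZVP//B3LYP-D3(BJ)/def2-SVP in the gas phase. The geometry's own level has a reaction energy of -2.4 kcal/mol in electronic energy between the minima at the two ends of the path at B3LYP-D3(BJ)/def2-SVP in the gas phase.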